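Student: If I quote a barrier for this cycloaddition, how does that number depend on the level at which it was obtained?

Tutor: Let us start with the molecules as drawn. The diene is `o1[cH:5][cH:8][cH:9][cH:1]1`, a five-membered ring in which the oxygen atom is bonded to both C5 and C1, and each of the four ring carbons carries one hydrogen. The other reactant is `C/[CH:6]=[CH:3]/[N+](=O)[O-]`. Its double bond C6-C3 has a methyl group on C6 and a nitro group on C3, on opposite sides of the double bond. The product is `C[C@@H:6]1[C@H:5]2O[C@H:1]([CH:9]=[CH:8]2)[C@H:3]1[N+](=O)[O-]`.

Reading reactants against product tells us which bonds change. C5-C6 forms and C1-C3 forms. C6-C3 drops to a single bond, and so do C5-C8 and C9-C1, while C8-C9 rises to a double bond. The oxygen atom stays attached to C5 and C1 and ends up as a bridge in the bicyclic product. At the saddle point the reacting atoms form a ring of six atoms, and the approach studied is the exo one.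

The saddle point and the minima on both sides were optimised at B3LYP-D3(BJ)/def2-SVP in the gas phase. The two other levels are single points on those structures. That leaves the questions you are really asking. What does each change of level do to the barrier? And how high is the barrier at each level?

Before any energy, a word on the convention: barriers are counted from the separated molecules; unless something else is named they are given in electronic energy, in the gas phase, at B3LYP-D3(BJ)/def2-SVP.

Take the shifts to begin with, keeping the hybrid method and exchanging the basis set. In electronic energy in the gas phase, the change from B3LYP-D3(BJ)/def2-SVP to B3LYP-D3(BJ)/6-31G(d)//B3LYP-D3(BJ)/def2-SVP lowers the barrier, counted from the separated molecules, by 1.3 kcal/mol.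

Next, the step to the range-separated method with the triple-zeta basis set. In electronic energy in the gas phase, the change from B3LYP-D3(BJ)/def2-SVP to ωB97X-D/def2-TZVP//B3LYP-D3(BJ)/def2-SVP raises the barrier, counted from the separated molecules, by 5.3 kcal/mol.

Now the heights themselves, in that same order of levels. For this exo saddle point, the barrier in electronic energy above the separated molecules in the gas phase, always with the saddle point and the minima on both sides as optimised at B3LYP-D3(BJ)/def2-SVP, comes to 16.7 kcal/mol at B3LYP-D3(BJ)/def2-SVP, 15.4 kcal/mol at B3LYP-D3(BJ)/6-31G(d) and 22.0 kcal/mol at ωB97X-D/def2-TZVP.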